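`C1C[C:8](=[O+:4][O-:5])C1.C[OH:7]`

Two methylene groups of a four-membered ring flank the reacting carbon C8 in `C1C[C:8](=[O+:4][O-:5])C1.C[OH:7]>>C[O:7][C:8]1([O:4][OH:5])CCC1`, where C8 is double-bonded to O4, the formally positive oxygen, and O4 bears O5, the formally negative one. The partner is methanol, whose oxygen O7 carries a methyl group and H7. As drawn, from left to right, this step is an addition of the O-H bond of a single water or alcohol molecule across a carbonyl oxide, computed in the gas phase. On the product side stands a single molecule, `C[O:7][C:8]1([O:4][OH:5])CCC1`, with no formal charges. A new bond C8-O7 forms, and O7 enters the product as a methoxy group on C8. The O7-H7 bond breaks: H7 passes to O5, where the O5-H7 bond is new. C8-O4 drops to a single bond. O4, O5 and H7 make up a hydroperoxy group on the same carbon, C8, that holds the methoxy group. Both levels are run on one set of geometries, from B3LYP-D3(BJ)/def2-SVP; by reaction energy is meant the difference between the separate, relaxed molecules of the two sides; electronic energies in the gas phase are used throughout. For this step the calculation gives a reaction energy of -47.2 kcal/mol at B3LYP/def2-SVP and of -51.7 kcal/mol at B3LYP-D3(BJ)/def2-SVP: the reaction energy shifts by -4.5 kcal/mol. Among the 95 steps counted for this class, the median shift is -4.5 kcal/mol and eight of ten fall between -6.9 kcal/mol and -2.8 kcal/mol; this step is among those counted and lies inside that span. With a further step of this class in hand, take 4.5 kcal/mol off the value at B3LYP/def2-SVP, and the result estimates its reaction energy at B3LYP-D3(BJ)/def2-SVP, give or take 2.4 kcal/mol (how far the span above reaches from its median); that margin is on the change of level alone. On this step -47.2 kcal/mol less 4.5 kcal/mol gives -51.7 kcal/mol, which is the value computed at B3LYP-D3(BJ)/def2-SVP to the tenth.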